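What barrier and what reaction energy does each level of theory give for the step `CC(C)/[CH:7]=[S+:4]/[O-:9].CO[C:3]#[C:6]C>>CO[C:3]1=[C:6](C)[C@@H:7](C(C)C)[S:4][O:9]1`?

At the saddle point the reacting atoms form a ring of five atoms: C7, S4 and O9 of `CC(C)/[CH:7]=[S+:4]/[O-:9]`, and C3 and C6 of `C[C:6]#[C:3]OC`. In the sulfine, C7 carries the isopropyl group and a hydrogen, and S4 links it to O9. In the alkyne, C3 carries the methoxy group and C6 the methyl group. Two bonds form, C7-C6 and O9-C3. C7-S4 drops to a single bond, and C6-C3, a triple bond on the left, stands as a double bond in `COC1=C(C)[C@@H](C(C)C)SO1`. The step drawn here, read from left to right, is a 1,3-dipolar cycloaddition of a sulfine (a thiocarbonyl oxide) to an alkyne. This sulfine has two forms, and this step starts from the one with the larger group on carbon across from the oxygen; its barrier and reaction energy count from that form alone.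

The saddle point and the minima on both sides were optimised at B3LYP-D3(BJ)/def2-SVP in the gas phase, and every other level named below is a single point on those structures. How high is the saddle point at the level of the optimisation, and what does each single point give for it? Energies are given in electronic energy at B3LYP-D3(BJ)/def2-SVP in the gas phase and a barrier is counted from the separated molecules, unless something else is named. The calculation gives the step a barrier that comes to 7.6 kcal/mol above the separated molecules, in electronic energy at B3LYP-D3(BJ)/def2-SVP in the gas phase. Staying with one basis set, the first single point arrives at a barrier that comes to 16.9 kcal/mol above the separated molecules, in electronic energy at B3LYP/def2-SVP//B3LYP-D3(BJ)/def2-SVP in the gas phase. The second single point, on that basis set with another functional, comes out with a barrier that comes to 13.1 kcal/mol above the separated molecules, in electronic energy at ωB97X-D/def2-SVP//B3LYP-D3(BJ)/def2-SVP in the gas phase. The third takes another functional and another basis set, and it has a barrier that comes to 19.2 kcal/mol above the separated molecules, in electronic energy at M06-2X/def2-TZVP//B3LYP-D3(BJ)/def2-SVP in the gas phase.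

Now the two ends of the step: what separates the reactants from the product at each level? The level of the optimisation has a reaction energy of -74.4 kcal/mol between the separate, relaxed molecules of the two sides, in electronic energy at B3LYP-D3(BJ)/def2-SVP in the gas phase. The first single point has a reaction energy of -65.3 kcal/mol between the separate, relaxed molecules of the two sides, in electronic energy at B3LYP/def2-SVP//B3LYP-D3(BJ)/def2-SVP in the gas phase. The second brings a reaction energy of -79.0 kcal/mol between the separate, relaxed molecules of the two sides, in electronic energy at ωB97X-D/def2-SVP//B3LYP-D3(BJ)/def2-SVP in the gas phase. The third brings a reaction energy of -61.7 kcal/mol between the separate, relaxed molecules of the two sides, in electronic energy at M06-2X/def2-TZVP//B3LYP-D3(BJ)/def2-SVP in the gas phase.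

How large is each shift of the barrier against the level of the optimisation? Beside the first single point stands the dispersion term, and at B3LYP-D3(BJ)/def2-SVP, in electronic energy, the D3(BJ) dispersion term lowers the barrier, counted from the separated molecules, by 9.3 kcal/mol. For the second single point, in electronic energy in the gas phase, the change from B3LYP-D3(BJ)/def2-SVP to ωB97X-D/def2-SVP//B3LYP-D3(BJ)/def2-SVP raises the barrier, counted from the separated molecules, by 5.5 kcal/mol. For the third, in electronic energy in the gas phase, the change from B3LYP-D3(BJ)/def2-SVP to M06-2X/def2-TZVP//B3LYP-D3(BJ)/def2-SVP raises the barrier, counted from the separated molecules, by 11.6 kcal/mol.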